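All four paths start from the same two molecules, `C/[N:3]=[N+:1](/C)[O-:7]` and `[CH2:2]=[CH:4]C`, and all four close a five-membered ring made of N3, N1, O7, C2 and C4. With labels, the partners read `C/[N:3]=[N+:1](/C)[O-:7]` and `C[CH:4]=[CH2:2]`. C4 is the carbon that bears the methyl group, and C2 is the methylene end. In each case two new bonds form, one at N3 and one at O7. N3-N1 drops to a single bond, and C4-C2 drops to a single bond as well.

The fork lies in the partner that C4 meets. In the pair at nitrogen, N3-C4 and O7-C2 form, as in `C/[N:3]=[N+:1](/C)[O-:7].C[CH:4]=[CH2:2]>>C[N:3]1[N:1](C)[O:7][CH2:2][C@H:4]1C`. In the pair at oxygen, N3-C2 and O7-C4 form, as in `C/[N:3]=[N+:1](/C)[O-:7].C[CH:4]=[CH2:2]>>C[N:3]1[N:1](C)[O:7][C@H:4](C)[CH2:2]1`. Each pair divides again by name into an endo and an exo path, and at every transition state the reacting atoms form a ring of five atoms. As drawn, the two paths at nitrogen end in `C[C@@H]1CON(C)N1C` and `C[C@H]1CON(C)N1C`, while both paths at oxygen end in `C[C@@H]1CN(C)N(C)O1`. The products drawn for the pair at nitrogen are mirror images, but the hand is arbitrary: the reactants are achiral, so every path gives both enantiomers of its product. How high does each barrier stand, and what distinguishes the four transition states?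

The structures come before the energies. Here the bond orders are of Wiberg's kind, in the IAO basis and the charges are IAO charges, at B3LYP-D3(BJ)/def2-SVP. How far have the two new bonds come on each path? Starting with the pair at nitrogen, on average the two forming bonds stand at 47% of their change in bond order at the transition state of the endo substituted carbon at nitrogen path, and the same structure shows a synchronicity of 0.99 at the transition state of the endo substituted carbon at nitrogen path. For its exo partner, at the transition state of the exo substituted carbon at nitrogen path, O7-C2 and N3-C4 are about equally far along, and on average the two forming bonds stand at 46% of their change in bond order at the transition state of the exo substituted carbon at nitrogen path. Turning to the pair at oxygen, N3-C2 and O7-C4 are about equally far along at the transition state of the endo substituted carbon at oxygen path, and on average the two forming bonds stand at 45% of their change in bond order at the transition state of the endo substituted carbon at oxygen path. The exo partner repeats the question: at the transition state of the exo substituted carbon at oxygen path, N3-C2 and O7-C4 are about equally far along, and on average the two forming bonds stand at 45% of their change in bond order at the transition state of the exo substituted carbon at oxygen path. In the calculation, the transition state is central in all four paths.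

What happens to the charge on the two carbons of `[CH2:2]=[CH:4]C` across the fork? The calculation places -0.12 e on C4 at the transition state of the endo substituted carbon at nitrogen path and -0.22 e on C2. Across the fork, the same two carbons carry -0.05 e on C4 at the transition state of the endo substituted carbon at oxygen path and -0.29 e on C2.

Now the heights of the four paths. Note that what follows is electronic energy at ωB97M-V/def2-TZVP on geometries from B3LYP-D3(BJ)/def2-SVP in the gas phase wherever nothing else is named, with each barrier counted from the separated molecules. The calculation comes to a barrier on the endo substituted carbon at nitrogen path of 29.9 kcal/mol in electronic energy above the separated molecules at ωB97M-V/def2-TZVP//B3LYP-D3(BJ)/def2-SVP in the gas phase. Beside it stands a barrier on the endo substituted carbon at oxygen path of 29.0 kcal/mol in electronic energy above the separated molecules at ωB97M-V/def2-TZVP//B3LYP-D3(BJ)/def2-SVP in the gas phase. Next comes a barrier on the exo substituted carbon at nitrogen path of 30.6 kcal/mol in electronic energy above the separated molecules at ωB97M-V/def2-TZVP//B3LYP-D3(BJ)/def2-SVP in the gas phase. The remaining path has a barrier on the exo substituted carbon at oxygen path of 27.2 kcal/mol in electronic energy above the separated molecules at ωB97M-V/def2-TZVP//B3LYP-D3(BJ)/def2-SVP in the gas phase.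

Within the pair at oxygen, the exo substituted carbon at oxygen path is favoured over the endo substituted carbon at oxygen path, of the paths computed. From the endo substituted carbon at oxygen path to the exo substituted carbon at oxygen path the barrier in electronic energy above the separated molecules at ωB97M-V/def2-TZVP//B3LYP-D3(BJ)/def2-SVP in the gas phase goes down by 1.8 kcal/mol, from 29.0 kcal/mol to 27.2 kcal/mol. Over all four, the lowest barrier in electronic energy above the separated molecules at ωB97M-V/def2-TZVP//B3LYP-D3(BJ)/def2-SVP in the gas phase in the series is 27.2 kcal/mol, on the exo substituted carbon at oxygen path, and the series spans a range of 3.4 kcal/mol between the lowest and the highest value of the barrier in electronic energy above the separated molecules at ωB97M-V/def2-TZVP//B3LYP-D3(BJ)/def2-SVP in the gas phase in the series. Setting the two endo paths side by side, the barrier in electronic energy above the separated molecules at ωB97M-V/def2-TZVP//B3LYP-D3(BJ)/def2-SVP in the gas phase on the endo substituted carbon at nitrogen path, 29.9 kcal/mol, and that on the endo substituted carbon at oxygen path, 29.0 kcal/mol, are about the same. For the two exo paths, the barrier in electronic energy above the separated molecules at ωB97M-V/def2-TZVP//B3LYP-D3(BJ)/def2-SVP in the gas phase on the exo substituted carbon at oxygen path, 27.2 kcal/mol, is lower than that on the exo substituted carbon at nitrogen path, 30.6 kcal/mol.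

Now the reaction energies. In rising order of the reaction energy in electronic energy between the separate, relaxed molecules of the two sides at ωB97M-V/def2-TZVP//B3LYP-D3(BJ)/def2-SVP in the gas phase: the exo substituted carbon at oxygen path, -17.7 kcal/mol, and the endo substituted carbon at oxygen path, -17.6 kcal/mol, about the same; the endo substituted carbon at nitrogen path, -15.8 kcal/mol, and the exo substituted carbon at nitrogen path, -15.8 kcal/mol, about the same. Does the reaction energy go along with the barrier here?

Among the four paths, in every pair that differs in both, the lower barrier in electronic energy above the separated molecules at ωB97M-V/def2-TZVP//B3LYP-D3(BJ)/def2-SVP in the gas phase goes with the lower reaction energy between the separate, relaxed molecules of the two sides; in one further pair the barrier differs though the reaction energy does not.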